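Question: for the rearrangement `CC(C)(C)/[CH:2]=[CH:3]/[CH2:4][O:7][CH:8]=[CH2:1]>>CC(C)(C)[C@@H:2]([CH2:1][CH:8]=[O:7])[CH:3]=[CH2:4]`, state what "the barrier" is and how the quoted value depends on the starting point of the count and on the level of theory.

Answer. The structures as drawn come first. In `CC(C)(C)/[CH:2]=[CH:3]/[CH2:4][O:7][CH:8]=[CH2:1]` a tert-butyl group sits on C2, one end of the alkene C3-C2. C3 is joined to the methylene carbon C4, and C4 is bonded to the ether oxygen O7. On the other side of O7 stands a vinyl group, C8 with its terminal methylene carbon C1. In `CC(C)(C)[C@@H:2]([CH2:1][CH:8]=[O:7])[CH:3]=[CH2:4]` the carbon C2 still bears the tert-butyl group, and it has become a stereocentre that also carries C1 and C3. C1-C2 forms and O7-C4 breaks. C8-O7 rises to a double bond, which gives the aldehyde, and C4-C3 rises to a double bond, which gives the terminal vinyl group. C1-C8 drops to a single bond, and C3-C2 drops to a single bond. At the transition state the reacting atoms form a ring of six atoms in a chair shape.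

How high does this saddle point lie, and from which zero is the height counted? The convention has to be fixed at this point: what follows is electronic energy at ωB97M-V/def2-TZVP on geometries from B3LYP-D3(BJ)/def2-SVP in the gas phase wherever nothing else is named, with each barrier counted from the reactant at its lowest located minimum. In that convention the calculation gives a 34.5 kcal/mol barrier in electronic energy above the reactant at its lowest located minimum at ωB97M-V/def2-TZVP//B3LYP-D3(BJ)/def2-SVP in the gas phase.

What does the same saddle point give from another starting point? There is one molecule here and no partner, yet the path itself ends in a minimum of its own on the reactant side. Counting from there yields a 33.0 kcal/mol barrier in electronic energy above the minimum at the reactant end of the path at ωB97M-V/def2-TZVP//B3LYP-D3(BJ)/def2-SVP in the gas phase.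

What do other levels give on unchanged geometries? Side by side, keeping the structures of the saddle point and of the minima on both sides as B3LYP-D3(BJ)/def2-SVP gave them, the barrier in electronic energy above the reactant at its lowest located minimum in the gas phase is 28.8 kcal/mol at B3LYP-D3(BJ)/def2-SVP, 34.9 kcal/mol at M06-2X/6-31G(d), 35.6 kcal/mol at M06-2X/def2-TZVP, 31.0 kcal/mol at PBE0-D3(BJ)/def2-TZVP and 34.5 kcal/mol at ωB97M-V/def2-TZVP. Each shift is then referred to the level of the geometry itself. For the hybrid functional with dispersion correction, set against B3LYP-D3(BJ)/def2-SVP, PBE0-D3(BJ)/def2-TZVP//B3LYP-D3(BJ)/def2-SVP raises the barrier, counted from the reactant at its lowest located minimum, by 2.2 kcal/mol, both in electronic energy in the gas phase. With the small basis, set against B3LYP-D3(BJ)/def2-SVP, M06-2X/6-31G(d)//B3LYP-D3(BJ)/def2-SVP raises the barrier, counted from the reactant at its lowest located minimum, by 6.1 kcal/mol, both in electronic energy in the gas phase. With the triple-zeta basis, set against B3LYP-D3(BJ)/def2-SVP, M06-2X/def2-TZVP//B3LYP-D3(BJ)/def2-SVP raises the barrier, counted from the reactant at its lowest located minimum, by 6.7 kcal/mol, both in electronic energy in the gas phase.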